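The step is drawn as `CN(C)C(=O)[C:2]#[N+:4][N-:8]C.c1csc([CH:9]=[O:6])c1>>CN(C)C(=O)[C:2]1=[N:4][N:8](C)[C@H:9](c2cccs2)[O:6]1`. On the left, C2 stands at one end of the three-atom chain C2, N4, N8 and carries the dimethylamide group through its carbonyl carbon, while N8 at the other end carries a methyl group. In the aldehyde, C9 bears a hydrogen and a thiophene ring, and O6 is double-bonded to it. The step drawn here, read from left to right, is a 1,3-dipolar cycloaddition of a nitrile imine to a carbonyl group. Partner A is `C[N-:8][N+:4]#[C:2]C(=O)N(C)C`, which bears C2, N4 and N8, and partner B is `[O:6]=[CH:9]c1cccs1`, which bears O6 and C9.

Read from the drawing, two bonds form, C2-O6 and N8-C9, and they close a five-membered ring of C2, N4, N8, C9 and O6. O6-C9 drops to a single bond, and C2-N4 is drawn triple on the left and double on the right. The thiophene ring and the hydrogen stay on C9, which is a stereocentre in the product as drawn. The drawing leaves several matters open. What shape does the saddle point take? In which direction does charge move between the partners? How high is the barrier, and where does the step end?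

The optimised saddle point has lengths of 2.12 Å for C2-O6 and 2.01 Å for N8-C9 at the transition state, along with a single imaginary frequency of 347i cm-1. The ring of the product has C2-O6 measuring 1.37 Å at the product end of the path and N8-C9 measuring 1.46 Å. Bond orders are Wiberg bond orders in the IAO basis and charges are IAO charges, at B3LYP-D3(BJ)/def2-SVP. How far has each new bond come between these ends? C2-O6 stands at 26% of its change in bond order at the transition state, and N8-C9 stands at 41% of its change in bond order. The two forming bonds have made 33% of their change in bond order on average, and the saddle point is early. The saddle point also shows a bond order of 2.08 for C2-N4 at the transition state and a bond order of 1.47 for O6-C9.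

Which way has charge moved by this point? Partner A has given up 0.20 e of charge at the transition state, and partner B has taken up 0.20 e of charge at the transition state.

Energies now enter the account. What follows is electronic energy at PBE0-D3(BJ)/def2-SVP on geometries from B3LYP-D3(BJ)/def2-SVP in the gas phase, with each barrier counted from the separated molecules, wherever nothing else is named. How do the frontier orbitals of the two partners line up? The gap from the HOMO of partner B to the LUMO of partner A at B3LYP-D3(BJ)/def2-SVP, 6.2 eV, is larger than the gap from the HOMO of partner A to the LUMO of partner B at B3LYP-D3(BJ)/def2-SVP, 4.1 eV. How high is the climb to the saddle point? The calculation gives a barrier of 3.5 kcal/mol above the separated molecules, in electronic energy at PBE0-D3(BJ)/def2-SVP//B3LYP-D3(BJ)/def2-SVP in the gas phase. And how does the climb divide between bending the two partners into shape and their interaction once bent? The 18.9 kcal/mol of electronic energy to distort partner A, the 9.4 kcal/mol of electronic energy to distort partner B and the electronic interaction energy of -23.7 kcal/mol between them add up to the barrier of 4.6 kcal/mol in electronic energy above the separated molecules at B3LYP-D3(BJ)/def2-SVP in the gas phase. As for the course of the path, along the path the bonds change in one stage. Where does the step end? The calculation places it at a reaction energy of -51.6 kcal/mol between the separate, relaxed molecules of the two sides, in electronic energy at PBE0-D3(BJ)/def2-SVP//B3LYP-D3(BJ)/def2-SVP in the gas phase.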